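Notes to self, the reaction as drawn: `O=[c:8]1[o:1][n:9][c:2](-[c:6]2ccc(-c3ccco3)nc2)[o:4]1>>O=[C:8]=[O:1].c1coc(-c2cc[c:6]([N:9]=[C:2]=[O:4])cn2)c1`. Start with what sits on the reacting atoms. C2 carries the pyridine ring, joined through C6, and within its own five-membered ring it is bonded to N9 by a double bond and to O4 by a single bond. Both ring neighbours of C6 carry a hydrogen, and one of them stands next to the pyridine nitrogen. Opposite C6 in that ring, on the carbon on the other side of the pyridine nitrogen, sits a furan ring, attached through a carbon next to the furan oxygen. N9 has O1 as its other neighbour. C8 is the carbonyl carbon of the five-membered ring, lying between O1 and O4 with an oxygen of its own outside the ring.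

Now the changes. The pyridine ring moves from C2 to N9: C6-C2 breaks and C6-N9 forms. N9-O1 breaks and C8-O4 breaks, which opens the five-membered ring at two places and frees C8 with O1 and the carbonyl oxygen as carbon dioxide, where O1-C8 rises to a double bond. C2-O4 rises to a double bond as well, leaving C2 between N9 and O4 in a new isocyanate group on C6.

For this reaction's class there is a card (a summary in numbers, counted over reactions of one class), made from 50 reactions that we computed ourselves; as drawn, each is a loss of carbon dioxide from a dioxazolone to an isocyanate (the Lossen type); these reactions all start from a 1,4,2-dioxazol-5-one whose position 3 bears a pyridin-3-yl ring with a group at its own position 6. Energies are electronic energies at ωB97M-V/def2-TZVP//B3LYP-D3(BJ)/def2-SVP in the gas phase; a barrier counts from the minimum at the reactant end of the path. Half of the card's barriers lie under 44.5 kcal/mol, half over it; the middle eight tenths reach from 44.1 kcal/mol to 45.0 kcal/mol. The card checks itself: one member is left out and estimated by the median of the rest, and so each in turn; the mean miss is 0.3 kcal/mol, and for 100% of the members the estimate comes within two kcal/mol. The card's estimate for this reaction, made without it, comes to 44.5 kcal/mol. This reaction's calculated barrier is 44.5 kcal/mol. The range of eight in ten of the card's barriers has this one inside it. The estimate came out exactly right, to the tenth; the card's mean error is 0.3 kcal/mol. At the saddle point, in eight of ten of the card's reactions C6-N9 measures between 2.13 Å and 2.16 Å; the card's estimate is 2.15 Å, the calculated length 2.13 Å; in eight of ten of the card's reactions C6-C2 measures between 1.52 Å and 1.53 Å; the card's estimate is 1.52 Å, the calculated length 1.52 Å; in eight of ten of the card's reactions N9-O1 measures between 1.91 Å and 1.95 Å; the card's estimate is 1.93 Å, the calculated length 1.94 Å; in eight of ten of the card's reactions C8-O4 measures between 2.06 Å and 2.20 Å; the card's estimate is 2.14 Å, the calculated length 2.08 Å.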